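In `FC(F)(F)[C:2]#[CH:3].C[BH:9]C>>C[B:9](C)/[CH:3]=[CH:2]/C(F)(F)F`, a trifluoromethyl group sits on C2, the internal carbon of the alkyne; C3 is the terminal carbon and carries one hydrogen; B9 carries two methyl groups and the hydrogen H9. As drawn, from left to right, this step is a hydroboration of an alkyne by a free monomeric borane, boron and hydrogen adding to one side over four centres. The left side holds two separate molecules, the alkyne `[CH:3]#[C:2]C(F)(F)F` and dimethylborane `C[BH:9]C`, and the right side holds one molecule, the alkenylborane `C[B:9](C)/[CH:3]=[CH:2]/C(F)(F)F`. Two bonds form and one breaks. C3-B9 is new and joins boron to the terminal carbon. C2-H9 is new at the carbon bearing the trifluoromethyl group. B9-H9 is gone, so the hydrogen that boron carried on the left stands on C2 on the right. C3-C2, a triple bond in the alkyne, is drawn as a double bond in the product. Across that double bond, B9 and the trifluoromethyl group are drawn trans, and B9 and H9 are drawn cis. Everything here is at B3LYP-D3(BJ)/def2-SVP in the gas phase, the geometries and harmonic frequencies too; throughout this class two molecules become one; each reaction energy is the difference between the separate, relaxed molecules of the two sides: what the product side has, less what the reactant side has. A correction of +4.3 kcal/mol leads from this step's reaction energy of -61.6 kcal/mol in electronic energy to -57.3 kcal/mol with zero-point energy. Every vibration keeps some energy even at absolute zero, its zero-point energy; where two molecules join, part of their translation and rotation turns into new vibrations, which add to the product side's zero-point energy. Leaving the class aside and counting all 22,029 computed steps in which two molecules become one, none larger than 28 non-hydrogen atoms, the median correction is +4.5 kcal/mol, four in five from +3.4 kcal/mol to +5.6 kcal/mol; so a step of no known class is estimated by its electronic reaction energy plus 4.5 kcal/mol, with 1.1 kcal/mol as the margin. That margin comes from the classes counted, most of them cycloadditions, and holds less often outside them. Narrowed to this class (104 counted steps) the median correction is +4.4 kcal/mol and four in five fall between +3.8 kcal/mol and +4.6 kcal/mol; this step lies inside that range. The class's rule gives a further step's reaction energy with zero-point energy as its electronic reaction energy plus 4.4 kcal/mol, give or take 0.6 kcal/mol (how far that range reaches from its median); both margins are on the correction between the two kinds of energy, neither on the level's own error. On this step the coarser rule gives -57.1 kcal/mol against -57.3 kcal/mol computed: 0.2 kcal/mol apart, inside the coarser rule's margin of 1.1 kcal/mol. With the class known, -61.6 kcal/mol plus 4.4 kcal/mol comes to -57.2 kcal/mol, which leaves 0.1 kcal/mol to the computed -57.3 kcal/mol, inside the class's margin of 0.6 kcal/mol; the nearer estimate is the class's.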